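`Fc1ccccc1[C@@H:3]([CH3:6])[O:8][CH:1]=[O:7]>>Fc1ccccc1[CH:3]=[CH2:6].[O:8]=[CH:1][OH:7]`

`FC(F)(F)c1ccc([C@H:3]([CH3:6])[O:8][CH:1]=[O:7])cc1>>FC(F)(F)c1ccc([CH:3]=[CH2:6])cc1.[O:8]=[CH:1][OH:7]`

Each of the two reactions drawn here, read from left to right, is an ester pyrolysis (syn elimination of an acid from a carboxylic or carbonic ester).

The single change between the two structures lies in the aryl ring on C3: the 2-fluorophenyl member carries a fluorine on the ring carbon adjacent to the one bonded to C3, and the 4-(trifluoromethyl)phenyl member carries a trifluoromethyl group on the ring carbon opposite that one. In both members the ring is bonded directly to C3, an atom that loses a bond in the reaction, while the fluorine and the trifluoromethyl group stand on ring carbons, off the reacting atoms. Each reactant is a formate ester of a secondary benzylic alcohol. C3 bears one hydrogen, the methyl group C6, the aryl ring and the ester oxygen O8. O8 is joined to the formyl carbon C1, which carries its own hydrogen and the carbonyl oxygen O7. H6 is one of the three hydrogens on C6. The bond changes are the same in both members: H6-O7 forms, H6-C6 breaks and C3-O8 breaks. C6-C3 rises to a double bond, O8-C1 rises to a double bond, and C1-O7 drops to a single bond. The atoms H6, O7, C1, O8, C3 and C6 form a ring of six atoms at the transition state. The products are formic acid, in which O8 is the carbonyl oxygen and O7 bears the former H6, and a styrene that keeps the aryl ring of its member, with C3 and C6 as the vinyl carbons.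

Each structure is the one optimised in the gas phase, and the solvent model is laid on it by a single point; the two barriers have one kind of zero: the reactant at its lowest located minimum; the barriers are told in electronic energy, all of them at B3LYP-D3(BJ)/def2-SVP; no lower barrier is named where the two lie within 1.0 kcal/mol.

The barriers in the gas phase are 43.5 kcal/mol for the 2-fluorophenyl member and 44.0 kcal/mol for the 4-(trifluoromethyl)phenyl member; the gap, 0.5 kcal/mol, is too close to call.

In a conductor-like polarizable continuum model of toluene one finds a barrier of 42.0 kcal/mol for the 2-fluorophenyl member and of 43.3 kcal/mol for the 4-(trifluoromethyl)phenyl member; between the two lies a gap of 1.3 kcal/mol, the 2-fluorophenyl member being the lower.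

Between the gas phase and the conductor-like model of toluene the two barriers move by -1.5 kcal/mol (the 2-fluorophenyl member) and -0.7 kcal/mol (the 4-(trifluoromethyl)phenyl member): the gap (the 4-(trifluoromethyl)phenyl member's barrier less the 2-fluorophenyl member's) goes from +0.5 kcal/mol to +1.3 kcal/mol and so moves by 0.8 kcal/mol.

Over 157 counted pairs, made of 169 reactions of this class, the same change of medium moves a barrier by 0.4 kcal/mol in the median and a pair's gap by 0.4 kcal/mol, sizes without sign; eight of ten gaps move by 0.8 kcal/mol or less; where the gap is called in the gas phase, in 105 pairs, the order holds in the conductor-like model of toluene in 100, turns in none and is too close to call in 5; this pair is among those counted.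

Should a further pair of this class come up, the gap in the gas phase stands for the gap in the conductor-like model of toluene, give or take 0.8 kcal/mol in eight cases of ten; the barriers themselves move no further in this class: 0.4 kcal/mol in the median against 0.4 kcal/mol; these numbers leave aside how near the continuum model comes to the truth.

The gap of this pair moves by 0.8 kcal/mol, which lies within the 0.8 kcal/mol of eight in ten; the order of the two is too close to call in the gas phase and called in the conductor-like model of toluene, with the 2-fluorophenyl member the lower.

How often such an estimate holds was counted on some computed cases of the class; for further cases it may hold less often.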